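In `C[BH-:1](C)[O+:5]=[CH:4]CC(F)F>>C[B:1](C)[O:5][CH2:4]CC(F)F`, boron B1 carries two methyl groups and the hydrogen H1, and it is bonded to O5, the oxygen of an aldehyde. B1 has a formal negative charge and O5 a formal positive one: the starting molecule is the adduct of dimethylborane and that aldehyde. O5 is double-bonded to C4. C4 carries one hydrogen of its own and a methylene group, and this methylene group is joined to a carbon that bears two fluorines and one hydrogen. In this step H1 moves from boron to carbon: B1-H1 breaks, H1-C4 forms in the same step, and C4-O5 drops to a single bond. The product has no formal charges. C4 now bears two hydrogens, O5 has single bonds to B1 and C4, and B1 has three neighbours, the two methyl groups and O5.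

We have computed 44 reactions of this reaction's class ourselves and counted them into a card (a summary in numbers, counted over reactions of one class); as drawn, each of them is a hydride shift from boron to carbon in the Lewis adduct of a borane and a carbonyl compound; they all start from the adduct of an aldehyde whose formyl group stands on a CH2 group, and borane or dimethylborane, and have their barrier counted from that adduct, not from the free reactants. A barrier counts from the minimum at the reactant end of the path; all energies are electronic, at ωB97M-V/def2-TZVP//B3LYP-D3(BJ)/def2-SVP in the gas phase. 12.6 kcal/mol is the card's median barrier, and 9.7 kcal/mol to 14.0 kcal/mol holds eight of ten of its barriers. The card checks itself: one member is left out and estimated by the median of the rest, and so each in turn; the mean miss is 1.6 kcal/mol, and for 73% of the members the estimate comes within two kcal/mol. Left out in its turn, this reaction is given 12.6 kcal/mol. This reaction's calculated barrier is 11.3 kcal/mol. The range of eight in ten of the card's barriers has this one inside it. The estimate is 1.3 kcal/mol too high; this miss is about as large as the card's mean error, 1.6 kcal/mol. At the saddle point, in eight of ten of the card's reactions H1-C4 measures between 1.92 Å and 2.12 Å; the card's estimate is 2.05 Å, the calculated length 1.92 Å; in eight of ten of the card's reactions B1-H1 measures between 1.24 Å and 1.26 Å; the card's estimate is 1.25 Å, the calculated length 1.26 Å.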